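`C/[N+:8]([CH2-:6])=[CH:7]\C#N.C[C:1]#[C:3]Br>>C[N:8]1[CH2:6][C:1](C)=[C:3](Br)[C@H:7]1C#N`

`C/[N+:8]([CH2-:6])=[CH:7]\C.C[C:1]#[C:3]Br>>C[N:8]1[CH2:6][C:1](C)=[C:3](Br)[C@@H:7]1C`

The pair shown is made of two reactions of a single class: from left to right as drawn, a 1,3-dipolar cycloaddition of an azomethine ylide to an alkyne each time.

The cyano member and the methyl member start from the same alkyne, with a methyl group on C1 and a bromine atom on C3. Each joins it to an azomethine ylide whose chain runs C6, N8, C7. In each ylide, N8 carries a methyl group and a formal positive charge, C6 is a methylene end with a formal negative charge, and N8 is drawn double-bonded to C7. The right-hand side of each reaction is a single molecule with a five-membered ring of N8, C6, C1, C3 and C7. It has two bonds that the left-hand side lacks: C7-C3 and C6-C1. No atom loses a neighbour. The triple bond between C1 and C3 is a double bond in the ring, the double bond between N8 and C7 is a single bond, and the two formal charges are gone. The one group that is changed is the substituent on C7: a cyano group in the cyano member, a methyl group in the methyl member. On each side it sits directly on an atom whose bonds change: on the left on the doubly bonded ylide carbon, on the right on the ring carbon bonded to N8 and C3.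

Reactants and products keep the structures optimised at B3LYP-D3(BJ)/def2-SVP, at whichever level their energy is computed; two reaction energies within 1.0 kcal/mol of each other are too close to call; otherwise the more negative one is named as the lower; the four reaction energies are electronic energies, computed for the gas phase; both reaction energies are defined alike: the difference between the separate, relaxed molecules of the two sides, with the left-hand side subtracted. At B3LYP-D3(BJ)/def2-SVP, -77.5 kcal/mol is computed as the reaction energy of the cyano member, -95.4 kcal/mol as that of the methyl member: the methyl member is lower in reaction energy by 17.9 kcal/mol. For the reaction energy at B3LYP-D3(BJ)/def2-TZVP the calculation returns -71.7 kcal/mol for the cyano member and -89.2 kcal/mol for the methyl member; the two differ by 17.5 kcal/mol, with the methyl member the lower. The methyl member's reaction energy less the cyano member's equals the energy of an exchange on paper, in which the methyl member's reaction runs forwards and the cyano member's backwards. The shifts from B3LYP-D3(BJ)/def2-SVP to B3LYP-D3(BJ)/def2-TZVP are +5.8 kcal/mol (the cyano member) and +6.2 kcal/mol (the methyl member); the difference was -17.9 kcal/mol and becomes -17.5 kcal/mol: a change of 0.4 kcal/mol. Within the class (545 counted pairs from 374 reactions), a reaction energy shifts by 7.3 kcal/mol in the median, a difference by 0.5 kcal/mol (sizes only); eight in ten differences change by 0.9 kcal/mol at most; ranking is possible at B3LYP-D3(BJ)/def2-SVP for 468 pairs: at B3LYP-D3(BJ)/def2-TZVP the ranking comes out the same in 448, opposite in none, too close to call in 20; this pair was itself counted. If a further pair from the class is to be judged, take the difference as it stands at B3LYP-D3(BJ)/def2-SVP and use that value at B3LYP-D3(BJ)/def2-TZVP: eight pairs out of ten stay within 0.9 kcal/mol; the lower member stays the lower in 448 of 468 pairs that can be ranked; the 0.5 kcal/mol of a difference compares with 7.3 kcal/mol for a reaction energy on its own: at least double; the counts compare one setting with the other and give no verdict on either level. Carried over unchanged, this pair's difference would be off by 0.4 kcal/mol, within the 0.9 kcal/mol allowed; and the methyl member keeps the lower reaction energy from B3LYP-D3(BJ)/def2-SVP to B3LYP-D3(BJ)/def2-TZVP.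

How often such an estimate holds was counted on some computed cases of the class; for further cases it may hold less often.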